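`CN(C)C(=O)c1cc[c:9](-[c:5]2[n:8][o:3][c:1](=O)[o:4]2)cn1>>CN(C)C(=O)c1cc[c:9]([N:8]=[C:5]=[O:4])cn1.O=[C:1]=[O:3]`

`O=[c:1]1[o:3][n:8][c:5](-[c:9]2ccc(-c3ccccc3)nc2)[o:4]1>>O=[C:1]=[O:3].c1ccc(-c2cc[c:9]([N:8]=[C:5]=[O:4])cn2)cc1`

The two reactions shown share their class: either one, taken from left to right as drawn, is a loss of carbon dioxide from a dioxazolone to an isocyanate (the Lossen type).

The dimethylcarbamoyl member and the phenyl member share one reacting core, and their labels mark the same atoms in both. On the left-hand side of each stands a single molecule, a pyridine ring carrying a five-membered dioxazolone ring. That dioxazolone has the ring atoms C5, N8, O3, C1 and O4 in this order, with a carbonyl oxygen on C1, and C5 is attached to C9 of the pyridine. On the right-hand side of each stand two molecules: carbon dioxide, built from C1, O3 and that carbonyl oxygen, and an isocyanate, whose chain N8, C5, O4 is attached through N8 to C9. C9-N8 forms. C9-C5 breaks, N8-O3 breaks and C1-O4 breaks. C5-O4 rises to a double bond in the isocyanate, and O3-C1 rises to a double bond in carbon dioxide. The one group that is changed is the substituent on the pyridine ring: a dimethylcarbamoyl group in the dimethylcarbamoyl member, attached through its carbonyl carbon, and a phenyl group in the phenyl member. On either side of either reaction it stands on the ring carbon beside the ring nitrogen, para to C9. That places it three ring bonds from C9, on no atom whose bonds change and next to none.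

Which member has the lower, that is the more negative, reaction energy is said only for differences above 1.0 kcal/mol; the reaction energies compared come from the single level B3LYP-D3(BJ)/def2-SVP, for the gas phase; right-hand side less left-hand side, taken between the separate, relaxed molecules of the two sides: that is either member's reaction energy; neither kind of energy has structures of its own: structures and harmonic frequencies are those of B3LYP-D3(BJ)/def2-SVP; the conditions behind a free energy are an ideal gas at 1 atm for each molecule, and 298.15 K; both reactions split one molecule into two; the entropy gained with the new free motion enters only the free energy, with a minus sign.

Taken in electronic energy, the reaction energy is -42.4 kcal/mol in the dimethylcarbamoyl member's case and -41.3 kcal/mol in the phenyl member's: a difference of 1.1 kcal/mol, and the dimethylcarbamoyl member lies lower.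

For the reaction energy in free energy the calculation returns -56.4 kcal/mol for the dimethylcarbamoyl member and -55.9 kcal/mol for the phenyl member, 0.5 kcal/mol from each other: no lower member is named.

The difference, the phenyl member's reaction energy less the dimethylcarbamoyl member's, is what a formal exchange would cost or give: the phenyl member's reaction forwards together with the dimethylcarbamoyl member's backwards.

The shifts from electronic energy to free energy are -14.0 kcal/mol (the dimethylcarbamoyl member) and -14.6 kcal/mol (the phenyl member); the difference was +1.1 kcal/mol and becomes +0.5 kcal/mol: a change of 0.6 kcal/mol.

From 190 reactions of this class 269 pairs were formed and counted: 0.3 kcal/mol is the median size of a difference's change, 14.1 kcal/mol that of a reaction energy's shift; in eight pairs out of ten the change is 0.6 kcal/mol or less; of 104 pairs with a lower member in electronic energy, that member is still the lower in free energy in 93, the other one in none, and the call is too close in 11; that count includes this pair.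

If the pair is a new one of this class, the difference in free energy can be put equal to the one in electronic energy, a rule that is off by 0.6 kcal/mol or less eight times out of ten; the lower member stays the lower in 93 of 104 pairs that can be ranked; one reaction energy alone shifts by 14.1 kcal/mol in the median, at least double the 0.3 kcal/mol of a difference; the counts compare one setting with the other and give no verdict on the harmonic treatment.

In this pair the difference changes by 0.6 kcal/mol, within the rule's 0.6 kcal/mol; the ranking that can be given in electronic energy, with the dimethylcarbamoyl member lower, is too close to call in free energy.

How often such an estimate holds was counted on some computed cases of the class; for further cases it may hold less often.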